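As drawn, the groups on and next to the reacting atoms stand in view in the reaction `[CH:8]#[N+:9][NH-:3].CC(=O)[C:2]1=[CH:6]C(=O)C=CC1=O>>CC(=O)[C@:2]12C(=O)C=CC(=O)[C@H:6]1[CH:8]=[N:9][NH:3]2`. As drawn, from left to right, this step is a 1,3-dipolar cycloaddition of a nitrile imine to an alkene. The nitrile imine `[CH:8]#[N+:9][NH-:3]` is a chain of three atoms, C8, N9 and N3, and its only substituents are hydrogens, one on C8 and one on N3. A triple bond joins C8 to N9 and a single bond joins N9 to N3, with a formal positive charge on N9 and a formal negative charge on N3. The alkene `CC(=O)[C:2]1=[CH:6]C(=O)C=CC1=O` is a quinone: a six-membered carbon ring with two ring carbonyl groups and two carbon-carbon double bonds. C2 and C6 are the carbons of one of these double bonds. C2 bears an acetyl group and is also bonded to a ring carbonyl carbon, which places two carbonyl groups directly on it. C6 bears one hydrogen and is bonded to the other ring carbonyl carbon. Two bonds form: C8-C6 joins the carbon end of the nitrile imine to the hydrogen-bearing alkene carbon, and N3-C2 joins its nitrogen end to the acetyl-bearing alkene carbon. C6-C2 drops to a single bond. C8-N9, triple as drawn in the reactant, stands as a double bond in the product. The product `CC(=O)[C@:2]12C(=O)C=CC(=O)[C@H:6]1[CH:8]=[N:9][NH:3]2` carries a new five-membered ring of C2, C6, C8, N9 and N3, fused to the six-membered ring along the C6-C2 bond, and the formal charges are gone. C2 now bears the acetyl group, a ring carbonyl carbon, C6 and N3. On geometries from B3LYP-D3(BJ)/def2-SVP throughout: electronic energies in the gas phase, with barriers from the complex of the two partners. Counted from the separated molecules this step's barrier at M06-2X/def2-TZVP is negative, -3.6 kcal/mol: the two first bind to a complex 8.3 kcal/mol below them, and the saddle point still lies below where they started; so the barriers here count from that complex. -1.0 kcal/mol: by so much this step's barrier moves from M06-2X/def2-TZVP, 4.7 kcal/mol, to ωB97M-V/def2-TZVP, 3.7 kcal/mol. Of its class 285 steps are computed alike: for them that move has a median of -1.0 kcal/mol, and eight of ten lie between -1.4 kcal/mol and -0.5 kcal/mol: this step lies inside that span. What to allow for on a next step of this class computed alike: 0.5 kcal/mol around the barrier at M06-2X/def2-TZVP with the class's median added, as in eight of ten or more of these steps. On this step itself 4.7 kcal/mol with the median added gives 3.7 kcal/mol, 0.0 kcal/mol from the 3.7 kcal/mol at ωB97M-V/def2-TZVP: within that allowance; taken as it is, the barrier at M06-2X/def2-TZVP misses that at ωB97M-V/def2-TZVP by 1.0 kcal/mol; this step is one of the 285 steps counted.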